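The bonds to be made and broken are read from the labels of the drawn step, `Fc1c(F)c(F)c([C@H:8]2[CH:2]=[CH:4][CH2:3][CH:9]=[CH:11]2)c(F)c1F>>Fc1c(F)c(F)c(-[c:8]2[cH:2][cH:4][cH:3][cH:9][cH:11]2)c(F)c1F.[H][H]`. As drawn, from left to right, this step is a loss of dihydrogen from a cyclohexa-1,4-diene to an arene. One bond is new on the product side, H8-H3, and its two atoms are drawn on different carbons of one ring: H8 on C8 and H3 on C3. The two bonds lost are H8-C8 and C3-H3. The reactant is a single molecule with two rings. One is a six-membered carbon ring holding two double bonds and two saturated carbons; the other is a benzene ring with five fluorine atoms, the pentafluorophenyl group, joined to it through one carbon-carbon bond. The atoms of the reacting ring run C8, C2, C4, C3, C9, C11 and back to C8, with double bonds at C2-C4 and C9-C11. Two ring atoms lie between C8 and C3 on each side. C8 bears H8 and the pentafluorophenyl group; C3 bears H3 and a second hydrogen. The product side holds two separate molecules. One is dihydrogen, `[H][H]`, made of H8 and H3. The other is `Fc1c(F)c(F)c(-[c:8]2[cH:2][cH:4][cH:3][cH:9][cH:11]2)c(F)c1F`, in which a second benzene ring carries the pentafluorophenyl group at C8 and one hydrogen on each of C2, C4, C3, C9 and C11. C2-C4 and C9-C11, drawn double in the diene, are bonds of this benzene ring. C8-C2, C8-C11, C4-C3 and C3-C9, drawn single in the diene, gain double-bond character. The energies are electronic, in the gas phase; the geometries come from B3LYP-D3(BJ)/def2-SVP and stay the same at both levels; by reaction energy is meant the difference between the separate, relaxed molecules of the two sides. From B3LYP-D3(BJ)/def2-SVP to ωB97M-V/def2-TZVP this step's reaction energy goes from -3.8 kcal/mol to -0.5 kcal/mol: a shift of +3.3 kcal/mol. Within the class, over 117 counted steps, the shift has its median at +2.7 kcal/mol; +2.3 kcal/mol to +3.5 kcal/mol holds eight of ten; among those counted, this step lies inside that span. On a further step of the class, the estimate of the reaction energy at ωB97M-V/def2-TZVP is the value at B3LYP-D3(BJ)/def2-SVP plus 2.7 kcal/mol; 0.8 kcal/mol is the margin, that span's farthest reach from its median; such a margin covers the move from one level to the other and says nothing of the error left at the second. Worked on this step, -3.8 kcal/mol plus 2.7 kcal/mol makes -1.1 kcal/mol, where ωB97M-V/def2-TZVP gives -0.5 kcal/mol, a gap of 0.6 kcal/mol, inside the margin.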